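Bonds to make and break in `c1ccc([C:5]2=[CH:8][CH2:9]C[CH2:1]2)cc1>>c1ccc([C:5]2=[CH:1]C[CH:9]=[CH:8]2)cc1.[H][H]`: H1-H9 has to form, while H1-C1 and C9-H9 have to break. As drawn, from left to right, this step is a loss of dihydrogen from a five-membered ring (a 1,4-elimination across the ring).

Reading the left side: a cyclopentene ring with a phenyl group on C5. C5 has its double bond to C8, and C8 bears one hydrogen. Next round the ring is C9, a methylene carbon, and H9 is one of its two hydrogens. Then comes a methylene carbon without a label, and then C1, another methylene carbon, with H1 as one of its two hydrogens. C1 is bonded to C5, which completes the ring.

Note the placement: the hydrogens to be lost stand on the two carbons that flank the double bond, C1 next to C5 and C9 next to C8. Across the ring, those two carbons are separated by the unlabelled methylene carbon on one side and by C5 and C8 on the other. That unlabelled carbon keeps both its hydrogens and its two ring bonds. The phenyl group stays attached to C5 through the same single bond, and C8 keeps its hydrogen. H1 and H9 come from separate carbons, one from each end of the chain C1, C5, C8, C9, and all five ring carbons stay in the ring.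

What is new on the right side is a cyclopentadiene ring: C1-C5 rises to a double bond, C8-C9 rises to a double bond, and C5-C8 drops to a single bond between them. C1 and C9 now each bear one hydrogen, C5 bears the phenyl group, and H1-H9 stands apart as dihydrogen.

B3LYP-D3(BJ)/def2-SVP, gas phase, for energies, geometries and harmonic frequencies alike; in this class one molecule passes through the saddle point, and both barriers count from the reactant at its lowest located minimum. The energy that vibrations keep at absolute zero, the zero-point energy, differs between starting point and saddle point: that difference is added. 61.0 kcal/mol in electronic energy, 55.9 kcal/mol with zero-point energy: a correction of -5.1 kcal/mol. 159 reactions of the class are counted: their median correction is -4.6 kcal/mol, and four of five run from -5.1 kcal/mol to -4.5 kcal/mol. What to try on a further reaction of the class: take off 4.6 kcal/mol, allow a margin of 0.5 kcal/mol; at least four cases in five stayed inside that. Here: 61.0 kcal/mol less 4.6 kcal/mol leaves 56.4 kcal/mol, against 55.9 kcal/mol computed: 0.5 kcal/mol apart, inside the margin.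

How often such an estimate holds was counted on some computed cases of the class; for further cases it may hold less often.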